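What does this ring do when it loses dinitrogen, and what barrier belongs to that step?

Read the drawing for the groups at the reacting atoms: `CCOC(=O)[C:5]1=[CH:2][C@H:8](C)[N:4]=[N:6][CH2:1]1>>CCOC(=O)[C:5](/[CH:2]=[CH:8]\C)=[CH2:1].[N:4]#[N:6]`. As drawn, from left to right, this step is a retro-Diels-Alder loss of dinitrogen from a 3,6-dihydropyridazine to a diene.

Take the reactant atom by atom. It is a six-membered ring of four carbons and two nitrogens, with C5, C2, C8, N4, N6 and C1 in that order around the ring. C5 carries the ethyl ester group through its carbonyl carbon, and a carbon-carbon double bond joins C5 to C2. C2 carries one hydrogen. C8, the neighbour of C2 on the other side, carries one hydrogen and a methyl group, and it is the stereocentre of the molecule as drawn. C1 is the methylene group of the ring, lying between C5 and N6. N4 and N6 are joined by a double bond and carry no hydrogen.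

Now the changes. All six ring bonds take part. C8-N4 breaks and C1-N6 breaks, and N4 and N6 leave as one molecule: N6-N4 rises to a triple bond. The four carbons stay linked in the order C1, C5, C2, C8. C5-C1 rises to a double bond, C8-C2 rises to a double bond, and C2-C5 drops to a single bond. The ester group stays on C5, which is now an inner carbon of the diene. C1 is a methylene end, and C8 is an alkene carbon bearing its methyl group and one hydrogen, no longer a stereocentre.

The geometries come from B3LYP-D3(BJ)/def2-SVP; the barriers, electronic energies in the gas phase, count from the reactant at its lowest located minimum. -0.3 kcal/mol: by so much this step's barrier moves from B3LYP/def2-SVP, 12.2 kcal/mol, to B3LYP-D3(BJ)/def2-SVP, 11.9 kcal/mol. The class's own record, 326 steps computed alike: a median move of -0.2 kcal/mol, eight of ten from -0.8 kcal/mol to +0.4 kcal/mol: this step lies inside that span. The class's median move, -0.2 kcal/mol, is small: what counts on a next step of this class computed alike is the allowance: the barrier at B3LYP/def2-SVP with the median added came within 0.6 kcal/mol of the barrier at B3LYP-D3(BJ)/def2-SVP in eight of ten or more of these steps. For this step the sum is 12.0 kcal/mol and the barrier at B3LYP-D3(BJ)/def2-SVP 11.9 kcal/mol: 0.1 kcal/mol apart, within the allowance.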